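What sits on the reacting atoms can be read straight off the drawing: `C[Si](C)(C)[N:8]=[N+:3]=[N-:5].Br[C:2]#[CH:4]>>C[Si](C)(C)[n:8]1[n:3][n:5][c:2](Br)[cH:4]1`. The left-hand molecule, `C[Si](C)(C)[N:8]=[N+:3]=[N-:5]`, is trimethylsilyl azide: a silicon carrying three methyl groups is bonded to N8, the nitrogen at one end of a chain of three nitrogens, with N3 in the middle and N5 at the free end. As drawn, N3 carries a plus charge and N5 a minus charge. The other molecule, `[CH:4]#[C:2]Br`, is bromoacetylene, a two-carbon alkyne: C2 carries a bromine, C4 carries a hydrogen, and nothing else sits on either carbon. As drawn, from left to right, this step is a 1,3-dipolar cycloaddition of an azide to an alkyne.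

Each end of the azide chain meets one carbon of the alkyne. The nitrogen with the silyl group and the carbon with the hydrogen are joined: the new bond N8-C4 forms. The bare end of the chain and the carbon with the bromine are joined as well: the new bond N5-C2 forms in the same step. N8-N3 and N3-N5 are drawn as double bonds on the left, and C4-C2 as a triple bond. All three remain on the right as ring bonds, and each gives up bond order. The silicon-nitrogen bond and the carbon-bromine bond stay in place, and every atom of both molecules ends up in the product.

What is new on the right is a five-membered ring of three nitrogens and two carbons, a triazole, with both formal charges gone. N8 bears the silyl group, C2 the bromine and C4 its hydrogen, so C4 stands between the two substituted ring atoms.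

On geometries from B3LYP-D3(BJ)/def2-SVP throughout: electronic energies in the gas phase, with barriers from the separated molecules. This step's barrier reads 17.4 kcal/mol at B3LYP-D3(BJ)/def2-SVP and 22.4 kcal/mol at ωB97M-V/def2-TZVP, a move by +5.0 kcal/mol. Over 125 steps of the class, computed alike, that change has a median of +5.8 kcal/mol; its middle eight tenths run from +5.1 kcal/mol to +6.7 kcal/mol: this step lies under the lower end of that span. The barrier at B3LYP-D3(BJ)/def2-SVP with the class's median added came within 0.9 kcal/mol of the barrier at ωB97M-V/def2-TZVP in eight of ten or more of these steps: allow for as much on a next step of the class. Held against this step: the sum, 23.2 kcal/mol, lies 0.8 kcal/mol from the barrier at ωB97M-V/def2-TZVP, 22.4 kcal/mol: inside the allowance.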